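Two bonds have to break in `CC(=O)OC[n:3]1[n:8][n:1][c:7](-c2ccccc2)[n:2]1>>CC(=O)OC[N-:3][N+:2]#[C:7]c1ccccc1.[N:8]#[N:1]`: C7-N1 and N3-N8. The step drawn here, read from left to right, is a loss of dinitrogen from a 2,5-disubstituted tetrazole to a nitrile imine.

The reactant, `CC(=O)OC[n:3]1[n:8][n:1][c:7](-c2ccccc2)[n:2]1`, is built on a five-membered ring of four nitrogen atoms and one carbon atom. The ring atoms run N3, N8, N1, C7, N2, and N2 is joined back to N3. Two ring positions carry substituents. N3 bears an acetoxymethyl group: a methylene carbon attached to N3 and to the single-bonded oxygen of an acetate ester, whose carbonyl carbon carries a methyl group. C7 bears a phenyl ring. N8, N1 and N2 carry no substituent.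

The two bonds that break lie on either side of the pair N8 and N1: C7-N1 joins that pair to the ring carbon, and N3-N8 joins it to the substituted nitrogen. Both are ring bonds, so with both gone the ring is open and the pair N8 and N1 leaves the rest of the molecule. No bond forms between atoms that stand apart in the reactant. Of the remaining ring bonds, C7-N2 and N8-N1 change their order as drawn.

The right side of the arrow holds two species. Dinitrogen, `[N:8]#[N:1]`, is the pair N8 and N1 joined by a triple bond. The open chain, `CC(=O)OC[N-:3][N+:2]#[C:7]c1ccccc1`, has C7 bearing the phenyl ring and triply bonded to N2, which carries a formal positive charge; N3, with a formal negative charge, is bound to N2 and to the methylene carbon. The acetate ester and the phenyl ring are drawn unchanged.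

Both barriers are electronic energies in the gas phase, counted from the reactant at its lowest located minimum, on geometries from B3LYP-D3(BJ)/def2-SVP. This step's barrier is 45.1 kcal/mol at M06-2X/def2-TZVP and 46.3 kcal/mol at ωB97M-V/def2-TZVP: it moves by +1.2 kcal/mol. The class's own record, 125 steps computed alike: a median move of +1.2 kcal/mol, eight of ten from +0.7 kcal/mol to +1.9 kcal/mol: this step lies inside that span. What to allow for on a next step of this class computed alike: 0.7 kcal/mol around the barrier at M06-2X/def2-TZVP with the class's median added, as in eight of ten or more of these steps. Held against this step: the sum, 46.3 kcal/mol, lies 0.0 kcal/mol from the barrier at ωB97M-V/def2-TZVP, 46.3 kcal/mol: inside the allowance.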